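`C[CH:5]=[C:3]=O.Clc1ccccc1[CH:4]=[O:8]`

What happens to the barrier of this ketene and aldehyde ring closure when the group on C5 is changed, and what else changes along with it?

Let us begin with the drawings alone, before any energy comes in. The aldehyde is the same every time: `[O:8]=[CH:4]c1ccccc1Cl`. Its carbon C4 carries a hydrogen, the oxygen O8 and a benzene ring, and that ring has a chlorine on the position next to the point of attachment. Each ketene has a central carbon, C3, which bears the ketene oxygen and a double bond to C5. C5 carries a hydrogen and the group that varies. The varied group therefore stands directly on a reacting atom, one bond away from C3.

The methyl member starts from `C[CH:5]=[C:3]=O`, the bromo member from `O=[C:3]=[CH:5]Br`, the chloro member from `O=[C:3]=[CH:5]Cl` and the fluoro member from `O=[C:3]=[CH:5]F`. Three of these put a halogen atom on C5, and the methyl member puts a carbon there.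

With its labels, the methyl reaction reads `C[CH:5]=[C:3]=O.Clc1ccccc1[CH:4]=[O:8]>>C[C@@H:5]1[C:3](=O)[O:8][C@H:4]1c1ccccc1Cl`, and the other three members change the same bonds. Two bonds form: C5-C4 joins the end of the ketene to the aldehyde carbon, and C3-O8 joins the central ketene carbon to the aldehyde oxygen. C5-C3 drops to a single bond, and C4-O8 drops to a single bond. The ketene oxygen stays in place as a carbonyl oxygen. The methyl product, `C[C@@H]1C(=O)O[C@H]1c1ccccc1Cl`, is a lactone whose four-membered ring holds one oxygen and three carbons.

Now take a forecaster who saw only these structures. The forecaster reasoned that the aldehyde partner was the same throughout. It argued that the ranking would rest on two things: how the group on C5 would alter the electrophilic character of C3, and how well C5 could carry negative charge. The forecaster expected that a withdrawing group would help on both counts. Such a group should lower the empty orbital at C3, and it should also steady the charge on C5 by induction. The forecaster expected that the methyl group would do the opposite by feeding electron density into the ketene. It judged that the methyl member should have the highest barrier.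

Among the halogens, the forecaster thought that lone-pair donation back into the ketene would work against inductive withdrawal. Fluorine was expected to be the strongest inductive acceptor and also by far the strongest lone-pair donor. The forecaster reasoned that fluorine would be the least activating halogen. Chlorine and bromine were expected to donate much less, and chlorine should keep a somewhat stronger inductive pull than bromine. The forecaster judged that the inductive effect would be decisive. It expected that the chloro member would come lowest, the bromo member just above it, the fluoro member next and the methyl member last.

Now the calculation can speak. Unless something else is named, an energy here is an electronic energy at ωB97M-V/def2-TZVP on geometries from B3LYP-D3(BJ)/def2-SVP in the gas phase, and a barrier is counted from the separated molecules. On the height of the four barriers, the blind forecast that the barriers would rise in the order the chloro member, the bromo member, the fluoro member and the methyl member does not hold: in rising order of the barrier in electronic energy above the separated molecules at ωB97M-V/def2-TZVP//B3LYP-D3(BJ)/def2-SVP in the gas phase: the fluoro member, 10.0 kcal/mol; the chloro member, 15.1 kcal/mol; the bromo member, 16.8 kcal/mol; the methyl member, 21.6 kcal/mol. That leaves a range of 11.6 kcal/mol between the lowest and the highest value of the barrier in electronic energy above the separated molecules at ωB97M-V/def2-TZVP//B3LYP-D3(BJ)/def2-SVP in the gas phase in the series. Beside it stands a range of 10.2 kcal/mol between the lowest and the highest value of the barrier in electronic energy above the separated molecules at B3LYP-D3(BJ)/def2-SVP in the gas phase in the series.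

Which other quantity changes from member to member along with these barriers? We can take one quantity at a time, and the energy of the whole reaction is the natural place to begin. In rising order of the reaction energy in electronic energy between the separate, relaxed molecules of the two sides at ωB97M-V/def2-TZVP//B3LYP-D3(BJ)/def2-SVP in the gas phase: the fluoro member, -44.1 kcal/mol; the chloro member, -37.1 kcal/mol; the bromo member, -35.7 kcal/mol; the methyl member, -34.6 kcal/mol.

Does the reaction energy go along with the barrier here?

Among the four members, the reaction energy between the separate, relaxed molecules of the two sides rises with the barrier in electronic energy above the separated molecules at ωB97M-V/def2-TZVP//B3LYP-D3(BJ)/def2-SVP in the gas phase.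

Now we turn to the transition states themselves. For this part, the bond orders are of Wiberg's kind, in the IAO basis and the charges are IAO charges, at B3LYP-D3(BJ)/def2-SVP. Look at the ketene carbon that bears the varied group. In rising order of the charge on C5 at the transition state: the bromo member, -0.40 e; the chloro member, -0.34 e; the methyl member, -0.28 e; the fluoro member, -0.04 e.

Does the charge on C5 go along with the barrier here?

Among the four members, in four of the six pairs that differ in both, the lower barrier in electronic energy above the separated molecules at ωB97M-V/def2-TZVP//B3LYP-D3(BJ)/def2-SVP in the gas phase goes with the less negative charge on C5 at the transition state, in the other two with the more negative: the two do not go one way together.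

The central ketene carbon comes next. In rising order of the charge on C3 at the transition state: the fluoro member, 0.40 e; the chloro member, 0.43 e, and the methyl member, 0.43 e, and the bromo member, 0.44 e, about the same. On the aldehyde side, take the carbon and then the oxygen. The calculation finds 0.19 e on C4 at the transition state of the fluoro member and 0.18 e on C4 at the transition state of the chloro member. Beside these stand 0.18 e on C4 at the transition state of the bromo member and 0.18 e on C4 at the transition state of the methyl member. At the oxygen there is -0.34 e on O8 at the transition state of the fluoro member, along with -0.32 e on O8 at the transition state of the methyl member. The remaining two members have -0.31 e on O8 at the transition state of the bromo member and -0.31 e on O8 at the transition state of the chloro member.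

Charges are one view of these structures, and the new bonds are another. Start with C3-O8, the new bond at the central ketene carbon. In the optimised structures, in rising order of the length of C3-O8 at the transition state: the bromo member, 1.61 Å, and the methyl member, 1.62 Å, and the chloro member, 1.64 Å, about the same; the fluoro member, 1.75 Å. Its bond order tells a parallel story in numbers: in rising order of the share of its change in bond order that C3-O8 has made at the transition state: the fluoro member, 40%; the chloro member, 53%, and the bromo member, 56%, and the methyl member, 56%, about the same.

The other new bond, C5-C4, comes next. C5-C4 has covered 17% of the way to its product bond order at the transition state of the fluoro member, and C5-C4 has covered 19% of the way to its product bond order at the transition state of the chloro member. C5-C4 has covered 21% of the way to its product bond order at the transition state of the bromo member, and C5-C4 has covered 24% of the way to its product bond order at the transition state of the methyl member.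

How do the two new bonds compare within a single member? At the transition state of the bromo member, C3-O8 is further along than C5-C4, and at the transition state of the chloro member, C3-O8 is further along than C5-C4. At the transition state of the methyl member, C3-O8 is further along than C5-C4.

Where, finally, does each saddle point lie along its path? The transition state of the fluoro member is early, and the transition state of the chloro member is early. The transition state of the bromo member is early, and the transition state of the methyl member is central.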